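Which bonds change in the step `FC(F)(F)c1cccc([CH2:9][OH:3])c1.C/[CH:6]=[N:8]/C>>FC(F)(F)c1cccc([CH:9]=[O:3])c1.C[CH2:6][NH:8]C`, and what barrier does the calculation give for it?

The alcohol `[OH:3][CH2:9]c1cccc(C(F)(F)F)c1` carries its hydroxyl group on the benzylic carbon C9, and C9 is bonded to a benzene ring whose trifluoromethyl group stands meta to it. The imine `C/[CH:6]=[N:8]/C` carries a methyl group and a hydrogen on its carbon C6, and a methyl group on its nitrogen N8. As drawn, from left to right, this step is an uncatalysed transfer of two hydrogens from an alcohol to an imine.

On the alcohol, C9 also bears O3 and two hydrogens, one of them H9, and O3 bears H3. On the imine, C6 and N8 are joined by a double bond. Both reactants are neutral, and the structures as drawn show a formal charge on no atom. Two bonds break, both in the alcohol: H9-C9 and O3-H3. Two bonds form, both to atoms of the imine: H9-C6 and H3-N8. H9 thus passes from carbon to carbon, and H3 from oxygen to nitrogen. C9-O3 rises to a double bond, and C6-N8 drops to a single bond. The bonds of the benzene ring, of the trifluoromethyl group and of the two methyl groups of the imine stand outside these changes. New on the right are the aldehyde `[O:3]=[CH:9]c1cccc(C(F)(F)F)c1`, in which C9 now bears the ring, a hydrogen and a doubly bonded O3, and the secondary amine `C[CH2:6][NH:8]C`, in which C6 bears a methyl group and two hydrogens, one of them the former H9, and N8 bears the former H3 beside its methyl group and C6.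

Counted from the separated molecules: electronic energies, gas phase, geometries from B3LYP-D3(BJ)/def2-SVP throughout. From B3LYP-D3(BJ)/def2-SVP to ωB97M-V/def2-TZVP this step's barrier goes from 15.9 kcal/mol to 26.3 kcal/mol: by +10.4 kcal/mol. For that change the class's median is +10.6 kcal/mol over 50 steps computed alike; eight of ten lie between +10.3 kcal/mol and +12.3 kcal/mol; this step lies inside that span. For a next step of this class computed alike: add the class's median to the barrier at B3LYP-D3(BJ)/def2-SVP and allow for 1.7 kcal/mol: in eight of ten or more of these steps the sum lay that near the barrier at ωB97M-V/def2-TZVP. This step's own sum, 26.5 kcal/mol, misses its barrier at ωB97M-V/def2-TZVP by 0.2 kcal/mol: within the allowance; taken as it is, the barrier at B3LYP-D3(BJ)/def2-SVP misses that at ωB97M-V/def2-TZVP by 10.4 kcal/mol; this step is one of the 50 steps counted.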